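Let us start with what the drawing of `C[C:5](C)=[C:7](N)[CH:3]=[C:1]=[NH:6]` tells us. C5 carries two methyl groups and is double-bonded to C7. C7 carries the amino group and is joined by a single bond to C3, the carbon with one hydrogen. C3 is double-bonded to C1, and C1 is double-bonded to N6, which holds a hydrogen of its own. So we have a chain of four carbons ending in a cumulated unit.

Now we look at the product, `[H]/[N:6]=[C:1]1/[CH:3]2[C:7]1(N)[C:5]2(C)C`. C7-C1 forms and C5-C3 forms. C7-C5 drops to a single bond, and C3-C1 drops to a single bond as well. Each new bond closes a ring on the bond between C7 and C3, so the product is bicyclic, with two three-membered rings sharing that edge, and the imine nitrogen N6 hangs outside on C1. At the saddle point the reacting atoms form a ring of four atoms.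

What do we want to know? How high is the climb from the open chain to that saddle point? Where does the bicyclic product lie relative to the chain? And how does the number move when we keep the geometries and change the level?

We need a convention before any energy goes on the board: barriers are counted from the minimum at the reactant end of the path; unless something else is named they are given in electronic energy, in the gas phase, at B3LYP-D3(BJ)/def2-SVP. For the climb the calculation gives a 59.2 kcal/mol barrier in electronic energy above the minimum at the reactant end of the path at B3LYP-D3(BJ)/def2-SVP in the gas phase. For the two ends of the path it gives a reaction energy of 24.1 kcal/mol in electronic energy between the minima at the two ends of the path at B3LYP-D3(BJ)/def2-SVP in the gas phase.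

We begin the tour with the same functional stripped of its correction, where the calculation gives a 59.6 kcal/mol barrier in electronic energy above the minimum at the reactant end of the path at B3LYP/def2-SVP//B3LYP-D3(BJ)/def2-SVP in the gas phase. As for the correction itself, at B3LYP-D3(BJ)/def2-SVP, in electronic energy, the D3(BJ) dispersion term moves the barrier, counted from the minimum at the reactant end of the path, by 0.4 kcal/mol, which counts as about the same.

Next we change functional and basis set, and the calculation gives a 58.8 kcal/mol barrier in electronic energy above the minimum at the reactant end of the path at M06-2X/def2-TZVP//B3LYP-D3(BJ)/def2-SVP in the gas phase, along with a reaction energy of 19.5 kcal/mol in electronic energy between the minima at the two ends of the path at M06-2X/def2-TZVP//B3LYP-D3(BJ)/def2-SVP in the gas phase. Against our starting level, going from B3LYP-D3(BJ)/def2-SVP to M06-2X/def2-TZVP//B3LYP-D3(BJ)/def2-SVP, in electronic energy in the gas phase, moves the barrier, counted from the minimum at the reactant end of the path, by 0.4 kcal/mol, which counts as about the same.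

Then comes the remaining functional, for which the calculation gives a 59.8 kcal/mol barrier in electronic energy above the minimum at the reactant end of the path at ωB97M-V/def2-TZVP//B3LYP-D3(BJ)/def2-SVP in the gas phase, along with a reaction energy of 20.4 kcal/mol in electronic energy between the minima at the two ends of the path at ωB97M-V/def2-TZVP//B3LYP-D3(BJ)/def2-SVP in the gas phase. Against our starting level once again, going from B3LYP-D3(BJ)/def2-SVP to ωB97M-V/def2-TZVP//B3LYP-D3(BJ)/def2-SVP, in electronic energy in the gas phase, moves the barrier, counted from the minimum at the reactant end of the path, by 0.5 kcal/mol, which counts as about the same.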